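`[CH:4]#[N+:5][CH2-:6].CCOC(=O)/[CH:8]=[CH:2]/C>>CCOC(=O)[C@H:8]1[CH2:6][N:5]=[CH:4][C@@H:2]1C`

`[CH:4]#[N+:5][CH2-:6].C/[CH:2]=[CH:8]/C>>C[C@@H:2]1[CH:4]=[N:5][CH2:6][C@H:8]1C`

Read from left to right, both reactions drawn here are of one class: each is a 1,3-dipolar cycloaddition of a nitrile ylide to an alkene.

The two structures differ at one position, C8: the ethoxycarbonyl member has an ethoxycarbonyl group on that atom, the methyl member a methyl group. The nitrile ylide is the same in both, a chain of three atoms: C4, a terminal carbon bearing one hydrogen, is triply bonded to N5, which carries the positive charge, and N5 is singly bonded to C6, a methylene carbon with the negative charge. Each alkene has a trans double bond between C2 and C8, and C2 carries a methyl group in both members. Two bonds form: C4-C2 and C6-C8. The C2-C8 double bond drops to a single bond, and the carbon-nitrogen triple bond of the ylide is drawn as a double bond in the product. No bond breaks as drawn. The changed group sits directly on a reacting atom, C8, which gains the bond to C6. Each product is a five-membered ring of C2, C4, N5, C6 and C8 with a carbon-nitrogen double bond between C4 and N5; it keeps the methyl group on C2 and the varied group on C8, and C2 and C8 are stereocentres as drawn.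

A gap is called only where it is larger than 1.0 kcal/mol; every barrier below is an electronic energy in the gas phase; both levels use one set of geometries, optimised at B3LYP-D3(BJ)/def2-SVP; the zero of both barriers is the separated molecules.

The ethoxycarbonyl member's barrier stands at 2.8 kcal/mol and the methyl member's at 10.8 kcal/mol at M06-2X/def2-TZVP: the ethoxycarbonyl member has the lower barrier, by 8.0 kcal/mol.

The ethoxycarbonyl member comes to a barrier of 2.9 kcal/mol at ωB97M-V/def2-TZVP, the methyl member to one of 10.5 kcal/mol; the gap is 7.6 kcal/mol, and the lower barrier is the ethoxycarbonyl member's.

The ethoxycarbonyl member's barrier moves by +0.1 kcal/mol from M06-2X/def2-TZVP to ωB97M-V/def2-TZVP, the methyl member's by -0.3 kcal/mol; taken as the methyl member's barrier less the ethoxycarbonyl member's, the gap is +8.0 kcal/mol at M06-2X/def2-TZVP and +7.6 kcal/mol at ωB97M-V/def2-TZVP, a move of 0.4 kcal/mol.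

Across 72 counted pairs of 93 reactions in this class, the sizes of the moves have these medians: 0.3 kcal/mol for a barrier, 0.2 kcal/mol for a gap; for eight of ten gaps the move is 0.4 kcal/mol or less; counted over the 62 pairs whose gap is called at M06-2X/def2-TZVP: the same order at ωB97M-V/def2-TZVP in 59, the other order in none, too close to call in 3; this pair is among those counted.

Should a further pair of this class come up, the estimate of the gap at ωB97M-V/def2-TZVP is the gap at M06-2X/def2-TZVP, to within 0.4 kcal/mol in eight cases of ten; the barriers themselves move somewhat further: 0.3 kcal/mol in the median against 0.2 kcal/mol, less than twice as far; the 0.4 kcal/mol comes from the spread of the gaps' moves and says nothing of the error of either level.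

The gap of this pair moves by 0.4 kcal/mol, which lies within the 0.4 kcal/mol that covers eight cases of ten; the order of the two holds, with the ethoxycarbonyl member the lower at M06-2X/def2-TZVP as at ωB97M-V/def2-TZVP.

How often such an estimate holds was counted on some computed cases of the class; for further cases it may hold less often.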